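Which groups sit on the atoms that react in `CC(=O)c1ccc(-[n:6]2[n:8][n:9][c:7](C)[n:4]2)cc1>>CC(=O)c1ccc([N-:6][N+:4]#[C:7]C)cc1.[N:8]#[N:9]`? On the left stands the tetrazole `CC(=O)c1ccc(-[n:6]2[n:8][n:9][c:7](C)[n:4]2)cc1`. N6 carries a phenyl ring, and that phenyl ring bears an acetyl group in the para position to N6. C7 carries a methyl group. N4, N8 and N9 carry no substituent; each of them is a bare ring nitrogen.

How are these atoms linked to one another? The ring of the reactant has five members, four nitrogens and one carbon. Going round it from the nitrogen that bears the phenyl ring, the order is N6, N8, N9, C7, N4, and N4 closes back onto N6. So N6 has N8 and N4 as its ring neighbours, and C7 has N9 and N4 as its ring neighbours.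

The step drawn here, read from left to right, is a loss of dinitrogen from a 2,5-disubstituted tetrazole to a nitrile imine.

Which bonds are lost? C7-N9 breaks and N6-N8 breaks. Each of these two bonds joins one of the pair N8 and N9 to the rest of the ring. N8 and N9 stay bonded to each other and leave the ring as `N#N`. Between atoms that stand apart in the reactant, no new bond forms.

What is left of the ring? The other product, `CC(=O)c1ccc([N-:6][N+:4]#[C:7]C)cc1`, is an open chain. The methyl group stands on C7, C7 is joined to N4, N4 is joined to N6, and N6 is joined to the phenyl ring. N6 keeps its phenyl ring with the acetyl group, and C7 keeps its methyl group. As drawn, N4 bears a formal positive charge and N6 a formal negative charge.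

And the ring bonds that remain? The drawn products give C7-N4 as a triple bond in the open chain, and N8-N9 as the triple bond of dinitrogen. Both of these pairs of atoms are neighbours in the ring of the reactant, and both stay bonded from one side of the reaction to the other.

How far a bond has come means the share that it has made of its change in Wiberg bond order between the path's two ends; energies are electronic, at B3LYP-D3(BJ)/def2-SVP, in the gas phase, counted from the minimum at the reactant end of the path. 37.6 kcal/mol up to the saddle point, +16.4 kcal/mol from end to end of the path. At the saddle point C7-N9 measures 1.77 Å (bond order 0.54) and N6-N8 measures 2.19 Å (bond order 0.30).

At the saddle point the two breaking bonds have come 68% of their way on the mean; its class, 74 steps computed alike, has a median of 68%, with eight of ten from 67% to 71%: this step lies at that median. Halved at the median of their reaction energies, +20.4 kcal/mol, these steps show a median of 68% at the saddle points of the less uphill half and of 69% in the other half: within a point of each other: in this class the two halves do not part; this step is of the less uphill half. Three classes, computed alike and ordered by their median reaction energies, each with that median and, behind it, the median of how far the bonds have come at its saddle points: a 1,3-dipolar cycloaddition of an azimine to an alkyne, 158 steps: -51.5 kcal/mol, 30%; a four-electron ring opening of a 2H-oxete, 209 steps: -27.6 kcal/mol, 48%; this step's class, 74 steps: +20.4 kcal/mol, 68%. A next step of this step's class has 3 points to allow for around the class's median: eight of ten or more of its steps keep within that.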